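`CC(C)(C)[C:5]1=[CH:9][C@H:6](C)[S:4](=O)(=O)[CH2:3]1>>CC(C)(C)[C:5](/[CH:9]=[CH:6]/C)=[CH2:3].O=[S:4]=O`

`CC(=O)[C:5]1=[CH:9][C@H:6](C)[S:4](=O)(=O)[CH2:3]1>>CC(=O)[C:5](/[CH:9]=[CH:6]/C)=[CH2:3].O=[S:4]=O`

The pair shown is made of two reactions of a single class: from left to right as drawn, a cheletropic loss of sulfur dioxide from a 3-sulfolene to a diene each time.

The one change between the two structures is the group on C5: the tert-butyl member carries a tert-butyl group there, the acetyl member an acetyl group. On the left-hand side of each reaction stands one molecule, a five-membered ring of C3, S4, C6, C9 and C5, with two oxygen atoms on S4 and a methyl group on the stereocentre C6. On the right-hand side stand two molecules: an open-chain diene and sulfur dioxide, which consists of S4 and its two oxygen atoms. In both reactions two bonds break, C6-S4 and C3-S4, and the ring is gone. C6-C9 rises to a double bond, drawn trans, and C6 is no longer a stereocentre. C5-C3 rises to a double bond, which makes C3 the methylene end of the diene, and C9-C5 drops to a single bond. The changed group sits on C5 on both sides, and C5 is itself an atom whose bonds change. On the left, C5 has no bond to S4 and stands next to C3, which holds one of the two breaking bonds. On the right, C5 is the inner diene carbon joined to C3 and C9.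

One definition serves both members: right-hand side less left-hand side, taken between the separate, relaxed molecules of the two sides; which member has the lower, that is the more negative, reaction energy is said only for differences above 1.0 kcal/mol; neither the level nor the medium changes: each number is a reaction energy at B3LYP-D3(BJ)/def2-SVP in the gas phase; the same structures, optimised at B3LYP-D3(BJ)/def2-SVP, are used for both kinds of energy, and the harmonic frequencies come from that level; the conditions behind a free energy are an ideal gas at 1 atm for each molecule, and 298.15 K; both reactions split one molecule into two; the entropy gained with the new free motion enters only the free energy, with a minus sign.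

In electronic energy the reaction energy of the tert-butyl member is 13.5 kcal/mol and that of the acetyl member 10.8 kcal/mol, so that the acetyl member lies 2.7 kcal/mol lower.

The reaction energies in free energy are -3.4 kcal/mol (the tert-butyl member) and -5.7 kcal/mol (the acetyl member); the two differ by 2.3 kcal/mol, with the acetyl member the lower.

The difference, the acetyl member's reaction energy less the tert-butyl member's, is itself a reaction energy: that of a formal exchange, the acetyl member's reaction run forwards and the tert-butyl member's run backwards.

From electronic energy to free energy, -16.9 kcal/mol is the shift of the tert-butyl member's reaction energy and -16.5 kcal/mol that of the acetyl member's; that takes the difference from -2.7 kcal/mol to -2.3 kcal/mol: a change of 0.4 kcal/mol.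

In this class, where 365 pairs of 285 reactions are counted, one reaction energy shifts by 16.4 kcal/mol and a pair's difference by 0.4 kcal/mol (median sizes); in eight pairs out of ten the difference changes by 0.8 kcal/mol at most; ranking is possible in electronic energy for 269 pairs: in free energy the ranking comes out the same in 248, opposite in none, too close to call in 21; this pair is part of that count.

Given a further pair from this class, estimate the difference in free energy by the one in electronic energy; eight times out of ten the two lie within 0.8 kcal/mol; in 248 of the 269 ranked pairs the lower member stays the same; single reaction energies are shifted at least twice as much, 16.4 kcal/mol against 0.4 kcal/mol in the median; what is measured is the change of the kind of energy, not the error of the harmonic treatment.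

Carried over unchanged, this pair's difference would be off by 0.4 kcal/mol, within the 0.8 kcal/mol allowed; in electronic energy as in free energy, the lower reaction energy belongs to the acetyl member.

How often such an estimate holds was counted on some computed cases of the class; for further cases it may hold less often.

With the geometries unchanged, a better level, ωB97M-V/def2-TZVP, gives electronic reaction energies of +21.6 kcal/mol for the tert-butyl member and +20.2 kcal/mol for the acetyl member. In free energy, by the same corrections as above, they become +4.7 kcal/mol for the tert-butyl member and +3.7 kcal/mol for the acetyl member, so there the two reaction energies are too close to rank. In free energy each step is therefore uphill, not downhill.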